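The forecaster's first thought on seeing these structures was of a small radical and a ring: `c1(CN[c:9]2ccc([cH:7][cH:6]2)S(Nc2nccs2)(=O)=O)cc(ccc1)OC.[CH3:5]>>N(Cc1cc(ccc1)OC)[C:9]1[C@@H:6]([CH:7]C(S(=O)(=O)Nc2sccn2)=CC=1)[CH3:5]`. In kind, the step is an attack of a small carbon radical at a ring carbon of a six-membered aromatic ring. I read the drawing myself and commit to it. The ring of the substrate has six carbons, and C9 bears the amino nitrogen. C6 is the ring carbon next to C9, and C7 is its other ring neighbour. The methyl carbon is C5. The new bond is C6-C5. C6 keeps its hydrogen in the product, and C6-C7 and C9-C6 drop to single bonds. The product is drawn with its unpaired electron on C7.

Now the forecaster's reasoning, step by step. The forecaster reasoned that the methyl radical was small and only weakly polar, so the parent reaction with a plain benzene ring should set the baseline. Attack at C6 should put unpaired spin on C9, on C7 and on the ring carbon para to C6. The forecaster argued that the lone pair of the amino nitrogen could spread that spin. A share of this gain should reach the transition state and trim the barrier slightly. The sulfonamide group was thought to sit meta to C6 on a carbon without spin, so it should add little stabilisation. The forecaster judged that its electron withdrawal would make the ring slightly more receptive to a mildly nucleophilic methyl radical. Dispersion attraction from the polarisable substrate should shave a little more from the barrier. The barrier should therefore lie a little below that of benzene. The forecaster expected an early transition state with a long forming C6-C5 bond. I write down both guesses and turn to the calculation.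

I fix the convention now: barriers count from the isolated molecules, as gas-phase electronic energy. Behind energies and coordinates stands a neural network potential named OrbMol v2.

How high is the climb? The computation shows a barrier of 7.2 kcal/mol, and the blind guess of 7.5 kcal/mol for the barrier was 0.3 kcal/mol too high. What about the energy of the whole step? Next comes a -19.7 kcal/mol reaction energy, between the separated, relaxed molecules of the two sides. The barrier rests on one initial conformer.

Now the ring, one bond at a time. On one side of C6 I find C6-C7 of length 1.38 Å at the reactant end, C6-C7 at 1.40 Å in the transition state and C6-C7 at 1.50 Å at the product end. On the other side I find C9-C6 measuring 1.41 Å at the path's start, C9-C6 at 1.43 Å at the transition state and C9-C6 at 1.51 Å at the path's product end.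

That leaves the new bond. I note C6-C5 at 1.54 Å at the path's end. Then comes C6-C5 at 2.20 Å at the saddle, and the guess of 2.28 Å for C6-C5 turned out 0.08 Å too long. The potential mimics ωB97M-V in def2-TZVPD. The energy of the separated reactants was raised by four tenths of a kcal/mol, to match DFT on steps of this kind.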